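The forecaster could see the two drawn structures, the list of bonds that change, the method and the medium; it could see no energy, no length and no bond order. The reactant is `[H]/[N:7]=[CH:4]/[O:1][N:6]=C` and the product is `C=[N:6][NH:7][CH:4]=[O:1]`. In the reactant the methyleneamino nitrogen N6 is bonded to the oxygen O1, which is bonded to the carbon C4, and C4 has a double bond to the imine nitrogen N7. In the product N6 is bonded to N7 and has no bond to O1. Between the two pictures O1-N6 breaks and N6-N7 forms. C4-N7 drops to a single bond, and C4-O1 rises to a double bond. The four reacting atoms O1, C4, N7 and N6 make up a ring of four atoms at the transition state.

The forecaster pictured a shift of N6 from one terminus of the three-atom unit to the other. It reasoned that N6 would be partly bonded to both termini in the four-membered ring. The forecaster argued that such a shift should be costly, since the migrating atom would have to bridge two termini with poor overlap in a small ring. Against this cost, the forecaster judged that the oxygen-nitrogen single bond would be weak to break. It reasoned that the carbonyl group and the nitrogen-nitrogen bond gained should make the product the stabler side. The forecaster thought that the lone pair on N7 could help by donating toward N6 as the bond to oxygen stretched. Weighing these points, the forecaster expected a barrier between the costly and the easy. On geometry, the forecaster reasoned that the energy released would pull the saddle point toward the reactant, but that the tight ring would keep the two partial bonds alike in length. The forecaster expected the forming bond to be somewhat the longer of the two. The forecaster concluded that the transition state would be central.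

Now the calculation, beginning with geometry. The saddle point has O1-N6 at 2.10 Å and N6-N7 at 2.17 Å at the transition state. For what follows, charges are IAO charges and bond orders are Wiberg bond orders in the IAO basis, at B3LYP-D3(BJ)/def2-SVP on the data set's geometries. The two partial bonds to the migrating nitrogen show a bond order of 0.39 for O1-N6 at the transition state and a bond order of 0.40 for N6-N7. The two bonds inside the three-atom unit show a bond order of 1.59 for C4-N7 and a bond order of 1.42 for C4-O1. On how far each of the two bonds to N6 has come: O1-N6 has made 62% of its change in bond order, and N6-N7 has made 37% of its change in bond order. At the transition state, O1-N6 is further along than N6-N7. For the pair as a whole, the two forming and breaking bonds have made 49% of their change in bond order on average at the transition state. The charges at the three heteroatoms of the ring give N6 with a charge of -0.03 e, N7 with a charge of -0.44 e and O1 with a charge of -0.40 e.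

The question of height comes next, and here energies are given in electronic energy at B3LYP-D3/TZVP in the gas phase, unless something else is named, and a barrier is counted from the reactant as the data set optimised it on its own. The RGD1 data set gives the energies, at B3LYP-D3/TZVP; ours, on the set's geometries, are the bond orders and charges, at B3LYP-D3(BJ)/def2-SVP; the set assigned the saddle point to this reaction with a trained classifier, and it reports no path followed from it at a DFT level. The data set lists this step in the opposite direction: the side told here as the reactant is the one that it lists as the product, and the barrier told here is counted from the data set's own energies of the saddle point and of that side. The calculation gives a barrier in electronic energy at B3LYP-D3/TZVP in the gas phase (above the reactant as the data set optimised it on its own) that comes to 43.1 kcal/mol. Between the two sides it gives a reaction energy in electronic energy at B3LYP-D3/TZVP in the gas phase (between the molecules of the two sides, each as the data set optimised it on its own) that comes to -25.9 kcal/mol. For the way back it gives a 68.9 kcal/mol reverse barrier in electronic energy at B3LYP-D3/TZVP in the gas phase (above the product as the data set optimised it on its own).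

The verdicts can now be set out item by item. On the height: the blind forecast of 38.0 kcal/mol for the barrier in electronic energy at B3LYP-D3/TZVP in the gas phase (above the reactant as the data set optimised it on its own) came out 5.1 kcal/mol too low. On the breaking bond: the blind forecast of 1.80 Å for O1-N6 at the transition state came out 0.30 Å too short. On the forming bond: the forecast of 1.95 Å for N6-N7 came out 0.22 Å too short. On the position of the saddle point: the blind forecast that the transition state would be central holds: the saddle point is central.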